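`c1(c(-c2cccc(c2)NC(C)=O)c[c:2]([c:7](c1)[C:5](=[O:3])[N:4]1[C@@H:1]2CC(C[C@@](C2)([CH2:6]1)C)(C)C)OC)Cl`

I start at the bond and look outward. C5 carries O3 and the ring carbon C7. C2, beside C7 in that aryl ring, bears a methoxy group. N4 carries the bridgehead C1 and the methylene C6, and it sits in a five-membered ring of a bicycle. Here is the whole molecule.

`c1(c(-c2cccc(c2)NC(C)=O)c[c:2]([c:7](c1)[C:5](=[O:3])[N:4]1[C@@H:1]2CC(C[C@@](C2)([CH2:6]1)C)(C)C)OC)Cl`

The moving part is C5-N4. No bond forms or breaks: this is a turn about the carbon-nitrogen bond in a tertiary amide. I note where the numbers come from. Coordinates and energies are those of a neural network potential named OrbMol v2. I set them aside until the forecast is told.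

The forecaster began with the nitrogen lone pair feeding the carbonyl, and reasoned that rotation broke that donation, leaving a pyramidal nitrogen and an almost single axis at the saddle point. The aryl group on the carbonyl carbon was taken to lower the barrier by competing with nitrogen, but the ortho methoxy group at C2 was judged to twist the ring out of the amide plane and push the barrier back up. The five-membered ring around N4 was thought to favour a flat, strongly donating nitrogen, which added a little more. Against that, the forecaster placed the branched bridgehead C1 on the aryl side at the start, pressing on C7 and the twisted ring, with the methylene C6 beside O3, and counted the relief on twisting as a reduction. The rigid bicycle was seen to limit pyramidalisation without stopping it. The gas phase was taken to remove any stabilisation of the polar ground state, trimming the barrier further. Balancing these effects, the forecaster committed to a single figure.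

Now I open the calculation. In the starting form C6 stands on the side of O3, and in the final form C1 does. I follow the torsions. The torsion O3-C5-N4-C6 passes from about 0° through 62° at the top of the barrier to about 170°. At the top of the barrier the torsion O3-C5-N4-C1 comes to -59°; it is about 180° in the starting form and about 10° in the final form. At the top of the barrier both groups on N4 lean toward O3, one on each face of the carbonyl plane.

Now the axis. C5-N4 runs from 1.35 Å through 1.43 Å at the top of the barrier to 1.35 Å. On the axis at the transition state the forecaster named 1.44 Å, which is 0.01 Å too long. The sum of the three bond angles at N4 moves from 360° through about 330° at the top of the barrier to 358°. The potential was trained to match ωB97M-V/def2-TZVPD.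

Next I watch the aryl side. A turn about C7-C5 comes with the motion. The departure from flat about C7-C5 reads about 35° at the top of the barrier, against about 85° in the starting form and about 65° in the final form. C5-C7 moves from 1.51 Å in the starting form to 1.49 Å at the top of the barrier and to 1.51 Å in the final form.

Now the energy. Barriers start from the starting minimum, in gas-phase electronic energy. I find a climb of 18.2 kcal/mol to the saddle point. The path started from one starting conformer. On the barrier the forecaster named 15.2 kcal/mol, which is 3.0 kcal/mol too low. End minus start is 0.1 kcal/mol, too little to call one the lower. Just one of the two paths over the top was computed.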